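Notes to self on the nitrone case. What the forecaster could see: the two drawn reactants, the drawn product, the list of bonds that change, the level and the medium. What it could not see: any length, any bond order, any energy from the calculation.

The reaction as drawn is `C=CC[N+:9](=[CH2:5])[O-:8].CC(=O)O[CH:2]=[CH2:6]>>C=CC[N:9]1[CH2:5][CH2:6][C@@H:2](OC(C)=O)[O:8]1`. To fix the names, partner A is `C=CC[N+:9](=[CH2:5])[O-:8]`, which bears C5, O8 and N9, and partner B is `[CH2:6]=[CH:2]OC(C)=O`, which bears C2 and C6. Reading the drawing: C5-C6 forms and O8-C2 forms, which closes a five-membered ring in the product. C2 is the carbon that carries the acetoxy group, and it ends up next to the ring oxygen. C6 is the unsubstituted methylene end of the alkene. C5 is the methylene carbon on the nitrogen, and the allyl group on N9 stays as it is.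

Now the reasoning toward the guesses. The forecaster reasoned that the bond from oxygen to the acetoxy-bearing carbon would trail. It thought that making this bond builds positive character on C2, and that the acetoxy oxygen could steady that charge only once the bond had come a good way. The carbon-carbon bond to the unsubstituted end should form more readily, in the forecaster's view. The forecaster therefore expected C5-C6 to be the shorter of the two contacts and O8-C2 the longer one. Both distances were expected to stand well off their final values, with the ring only partly made. The forecaster judged that a cycloaddition of this kind should be exergonic, and it concluded that the transition state would be early. For the barrier, the forecaster assumed a typical pairing of a nitrone with an enol ester. It also reasoned that the entropy loss would already be paid in the complex, so that the climb from there should be of the usual size for this reaction type.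

On to the computed saddle point, which is the exo one with a ring of five reacting atoms. It carries a single imaginary frequency of 418i cm-1. The optimised structure has a C5-C6 distance of 2.16 Å at the transition state. The forecast of 2.15 Å for C5-C6 is 0.01 Å shorter than the calculated value and counts as a hit. For the other contact the geometry shows an O8-C2 distance of 2.14 Å. On the oxygen side: the forecast of 2.35 Å for O8-C2 is 0.21 Å longer than the calculated value.

How far along are the bonds? A convention to note here: the charges are IAO charges and the bond orders are of Wiberg's kind, in the IAO basis, at B3LYP-D3(BJ)/def2-SVP. In these terms C5-C6 stands at 40% of its change in bond order at the transition state, and O8-C2 stands at 32% of its change in bond order. Averaged, the two forming bonds have made 36% of their change in bond order on average. As for where the saddle point lies on the path, the blind forecast that the transition state would be early holds: this is an early transition state.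

Energies come at the end. Convention for my notes: unless something else is named, an energy here is a free energy (low modes after Grimme, 1 atm) at ωB97M-V/def2-TZVP on geometries from B3LYP-D3(BJ)/def2-SVP in the gas phase, and a barrier is counted from the complex of the two partners. Across the whole step the calculation finds a reaction energy in free energy (low modes after Grimme, 1 atm) between the minima at the two ends of the path at ωB97M-V/def2-TZVP//B3LYP-D3(BJ)/def2-SVP in the gas phase that comes to -28.2 kcal/mol. The climb itself comes out as a barrier of 18.3 kcal/mol in free energy (low modes after Grimme, 1 atm) above the complex of the two partners at ωB97M-V/def2-TZVP//B3LYP-D3(BJ)/def2-SVP in the gas phase. For the height of the climb, the blind forecast of 23.0 kcal/mol for the barrier in free energy (low modes after Grimme, 1 atm) above the complex of the two partners at ωB97M-V/def2-TZVP//B3LYP-D3(BJ)/def2-SVP in the gas phase lies 4.7 kcal/mol over the calculated value.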